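`n12[c:2]([c:4](-[c:9]3[c:6](cc(c[cH:5]3)Cl)[Cl:3])[n:7]c1cccc2)[NH:8]C1CCCCC1`

Look first at the rings. A five-membered ring with two nitrogens shares an edge with a six-membered ring, and that fused pair is tied through a single bond to a benzene ring carrying two chlorine atoms. One chlorine sits on C6, and the other sits on the ring carbon opposite C9. On the five-membered ring, C2 carries an amino nitrogen, which holds H8 and a cyclohexyl ring.

`n12[c:2]([c:4](-[c:9]3[c:6](cc(c[cH:5]3)Cl)[Cl:3])[n:7]c1cccc2)[NH:8]C1CCCCC1`

Start and end are drawn alike, with no bond made or broken. All the numbers you will meet have one origin. The geometries and energies were taken from the neural network potential OrbMol v2. The moving part is C4-C9, the link between the benzene ring and the five-membered ring. What does that link do? The motion is the passage of two joined aromatic rings through a common plane. Next to the axis, C6 bears a chlorine, C5 bears a hydrogen, C2 bears a nitrogen substituent and N7 is bare. What meets what on the way through? Going through the plane brings C2 past C5 and N7 past C6. A second flat form, C2 beside C6, was left out.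

A forecaster saw only the drawing and the motion. The forecaster reasoned that conjugation across the moving bond favoured flatness only modestly, so the outcome hung on the neighbours of that bond. In the flat form, the chlorine on C6 lay beside the bare N7, a contact less crowded than a true ortho clash, yet the lone pairs on chlorine and nitrogen repelled each other and the bond angles had to splay outward. On the other side, the forecaster judged the contact of C5-H5 with C2 and its amino nitrogen tight but tolerable, as that nitrogen could pyramidalize and turn its lone pair toward H5 while the cyclohexyl group swung away. This looked like the easier of the two flat forms, and the forecaster pictured a clearly twisted minimum, about halfway between flat and perpendicular, where H8 could lean toward the chlorine or the aryl face. Reaching the plane was judged to cost repulsion and angle strain, partly repaid by regained conjugation, and that sum pointed to a modest barrier.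

Now follow the calculation, geometry first and energy after it. The twist about C4-C9 runs from about 50° at the start to 1° in the transition structure and to about 65° at the end. At the transition state the dihedral angle C2-C4-C9-C6 comes to 179°. C4-C9 is 1.47 Å at the start, 1.48 Å at the saddle point and 1.47 Å at the end. The angle C2-C4-C9 reads 128° at the transition state, against 128° at the start and 125° at the end. What happens at the two contacts? At the saddle point, where C2 meets C5, H8···H5 is down to 1.94 Å. At the saddle point, where N7 meets C6, N7···Cl3 is down to 2.90 Å.

What does the passage cost? The scale is gas-phase electronic energy, from the first minimum. The path crosses a saddle point 10.6 kcal/mol above the start. The barrier belongs to one initial conformer. Counted from the start, the final form is 1.8 kcal/mol higher. You can also note 8.8 kcal/mol for the reverse step. The potential stands in for ωB97M-V/def2-TZVPD.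

How did the forecast do? On the barrier the forecaster said 4.0 kcal/mol, which is 6.6 kcal/mol too low. The guess for the twist at the start, 44°, lay about 6° too narrow.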